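Start with what the forecaster could see, and what was hidden. It had the two drawn structures, the reactant `N[C:9](=O)[CH2:6]/[CH:1]=[O+:4]\[NH-:7]` and the product `N[C:9](=O)[NH:7][O:4][CH:1]=[CH2:6]`, the list of bonds that change, and the method. It had no energy, no length and no bond order from the calculation.

What can you read off the drawings yourself? In the reactant the carbonyl carbon C9 hangs on the methylene carbon C6. From C6 the chain goes on through C1 and O4 to N7. O4 carries a formal positive charge and N7 a formal negative one. In the product no atom carries a formal charge. N7-C9 forms. C9-C6 breaks. C1-C6 rises to a double bond, and C1-O4 drops to a single bond. At the transition state the reacting atoms form a ring of five atoms.

How did the forecast run from there? The forecaster reasoned that the negatively charged nitrogen would be a strong nucleophile close to the carbonyl carbon, so that attack should begin readily. It reasoned that the loss of both formal charges should give the step a large driving force. The forecaster concluded that the transition state should therefore look like the reactant, with the new bond only partly made and the old one only somewhat stretched. For the barrier, the forecaster thought that bending the amide carbon out of its plane and turning the chain into the ring would cost something. It thought that the cancelling of the charges would pay part of that back.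

Now to the calculation, and you begin with the geometry of the saddle point. On the side of the nitrogen, the optimised structure has an N7-C9 distance of 1.79 Å at the transition state, against an N7-C9 distance of 1.41 Å at the product end of the path. The blind forecast of 2.00 Å for N7-C9 at the transition state was 0.21 Å too long. What about the bond that carbon C9 gives up? It starts from a C9-C6 distance of 1.56 Å at the reactant end of the path, and the saddle point shows a C9-C6 distance of 1.81 Å at the transition state. For this second length, the forecast of 1.80 Å for C9-C6 was 0.01 Å too short, which counts as a hit.

How high is the climb? You need a convention for that: unless something else is named, an energy here is an electronic energy at ωB97M-V/def2-TZVP on geometries from B3LYP-D3(BJ)/def2-SVP in the gas phase, and a barrier is counted from the minimum at the reactant end of the path. The whole step comes with a -31.8 kcal/mol reaction energy in electronic energy between the minima at the two ends of the path at ωB97M-V/def2-TZVP//B3LYP-D3(BJ)/def2-SVP in the gas phase. Getting over the saddle point takes a barrier in electronic energy above the minimum at the reactant end of the path at ωB97M-V/def2-TZVP//B3LYP-D3(BJ)/def2-SVP in the gas phase that comes to 18.7 kcal/mol. On that height, the blind forecast of 17.0 kcal/mol for the barrier in electronic energy above the minimum at the reactant end of the path at ωB97M-V/def2-TZVP//B3LYP-D3(BJ)/def2-SVP in the gas phase was 1.7 kcal/mol too low, which counts as a hit.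

Where along the way does the saddle point stand? Lengths alone do not tell you, so you turn to bond orders, and a word on these is due: the bond orders are of Wiberg's kind, in the IAO basis and the charges are IAO charges, at B3LYP-D3(BJ)/def2-SVP. The calculation finds an N7-C9 bond order of 0.57 at the transition state and a C9-C6 bond order of 0.58. Counted as progress, N7-C9 has covered 54% of the way to its product bond order, while C9-C6 has covered 35% of the way to its product bond order. The two bonds of the chain that only change their order stand at a C1-C6 bond order of 1.30 and a C1-O4 bond order of 1.34. As an average, the two forming and breaking bonds have made 44% of their change in bond order on average. As to the position of the saddle point, the blind forecast that the transition state would be early does not hold: this is a central transition state.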